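`C#[C:4][C:6](C)(C[CH:3]=[O:9])[NH2:1]`

What does it take to form C3-C4 and O9-H1 and to break C6-C4 and N1-H1 in `C#[C:4][C:6](C)(C[CH:3]=[O:9])[NH2:1]>>[H]/[N:1]=[C:6](\C)C[CH:3]([OH:9])[C:4]#C`, and how high is the barrier of that step?

What changes in this step is this: a carbon-carbon bond forms, a hydrogen-oxygen bond forms, a carbon-carbon bond breaks, a hydrogen-nitrogen bond breaks, a carbon-nitrogen single bond becomes a double bond and a carbon-oxygen double bond becomes a single bond; the class of this step holds steps that start from one molecule, taken from a public data set and computed anew, that share one pattern of such changes with it. The sorting looks at the changing bonds and at which of them share an atom, at nothing beyond in the molecule; the members hold up to 10 non-hydrogen atoms.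

Start with the reactant, one open-chain molecule. C6 bears four groups: the ethynyl group through C4, a methyl group, the amino group of N1 and a methylene group. That methylene group leads on to C3, the aldehyde carbon, which holds one hydrogen and the double bond to O9. N1 carries two hydrogens, and H1 is one of them. C4 is the alkyne carbon joined to C6, and its triple bond runs out to the terminal carbon.

C6-C4 breaks and C3-C4 forms, so the ethynyl group passes from C6 to C3. N1-H1 breaks and O9-H1 forms, so H1 passes from nitrogen to oxygen. At the saddle point the reacting atoms C3, C4, C6, N1, H1 and O9 form a ring of six atoms.

What is new in the product is an imine and an alcohol: N1 bears one hydrogen and a double bond to C6, and C3 bears the hydroxyl group of O9 and the ethynyl group.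

Barriers from the minimum at the reactant end of the path, in electronic energy, in the gas phase, on geometries optimised at B3LYP-D3(BJ)/def2-SVP. At B3LYP/def2-SVP this step's barrier is 50.2 kcal/mol, at B3LYP-D3(BJ)/def2-SVP 49.4 kcal/mol: a move by -0.8 kcal/mol. The 60 steps of its class computed alike show -0.8 kcal/mol in the median for that change, eight of ten between -2.0 kcal/mol and +0.3 kcal/mol: this step lies inside that span. The class's median move, -0.8 kcal/mol, is smaller than the allowance, so it is the allowance that counts; for a next step of this class computed alike, add the class's median to its barrier at B3LYP/def2-SVP and allow 1.2 kcal/mol either way for the barrier at B3LYP-D3(BJ)/def2-SVP: it held in eight of ten or more of these steps. This step's own barriers, 50.2 kcal/mol at B3LYP/def2-SVP and 49.4 kcal/mol at B3LYP-D3(BJ)/def2-SVP, differ by 0.8 kcal/mol; once the median is added the distance is 0.0 kcal/mol (the sum: 49.4 kcal/mol): within the allowance. This step is one of the 60 steps counted.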